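An azide group on a pyridine carbon, with the ring nitrogen right beside it: that is what the drawing shows, `c1ccc(-c2cc[n:2][c:6]([N:5]=[N+:3]=[N-:4])c2)nc1>>c1ccc(-c2cc[n:2]3[n:4][n:3][n:5][c:6]3c2)nc1`. The azide is attached to C6 through N5, runs on through N3 and ends at N4. N3 carries the formal plus charge and N4 the formal minus charge. N2, the ring nitrogen, is bonded directly to C6. The second pyridine ring is attached to a ring carbon separated from C6 by one other ring carbon, so it stands on neither N2 nor C6.

Reading across to the right side, the end of the azide has reached the ring nitrogen: N2-N4 is the one bond that forms. The product carries a five-membered ring of four nitrogens and one carbon, fused to the six-membered ring. The step drawn here, read from left to right, is an azide-tetrazole ring closure.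

Anyone planning to work with this azide has two plain questions. How much energy does the closure take, and how much does that figure depend on the level used? How do the two sides stand against each other at each level? The saddle point and the minima on both sides were optimised at B3LYP-D3(BJ)/def2-SVP, and M06-2X/6-311+G(d,p) and ωB97X-D/6-311+G(d,p) are single points on those geometries.

Unless something else is named, an energy here is an electronic energy at B3LYP-D3(BJ)/def2-SVP in the gas phase, and a barrier is counted from the reactant at its lowest located minimum. For the closure, the geometry's own level gives a barrier in electronic energy above the reactant at its lowest located minimum at B3LYP-D3(BJ)/def2-SVP in the gas phase that comes to 20.3 kcal/mol. The first single point returns a barrier in electronic energy above the reactant at its lowest located minimum at M06-2X/6-311+G(d,p)//B3LYP-D3(BJ)/def2-SVP in the gas phase that comes to 22.4 kcal/mol. The second single point returns a barrier in electronic energy above the reactant at its lowest located minimum at ωB97X-D/6-311+G(d,p)//B3LYP-D3(BJ)/def2-SVP in the gas phase that comes to 20.8 kcal/mol.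

Now the open azide against the ring-closed product. The geometry's own level gives a reaction energy in electronic energy between the separate, relaxed molecules of the two sides at B3LYP-D3(BJ)/def2-SVP in the gas phase that comes to 0.4 kcal/mol. The first single point gives a reaction energy in electronic energy between the separate, relaxed molecules of the two sides at M06-2X/6-311+G(d,p)//B3LYP-D3(BJ)/def2-SVP in the gas phase that comes to -3.2 kcal/mol. The second gives a reaction energy in electronic energy between the separate, relaxed molecules of the two sides at ωB97X-D/6-311+G(d,p)//B3LYP-D3(BJ)/def2-SVP in the gas phase that comes to -4.0 kcal/mol.

That leaves the differences in the barrier, taken in the same order. In electronic energy in the gas phase, the change from B3LYP-D3(BJ)/def2-SVP to M06-2X/6-311+G(d,p)//B3LYP-D3(BJ)/def2-SVP raises the barrier, counted from the reactant at its lowest located minimum, by 2.1 kcal/mol. In electronic energy in the gas phase, the change from B3LYP-D3(BJ)/def2-SVP to ωB97X-D/6-311+G(d,p)//B3LYP-D3(BJ)/def2-SVP moves the barrier, counted from the reactant at its lowest located minimum, by 0.5 kcal/mol, which counts as about the same.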